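The diene `COC(=O)[C:8]1=[CH:3]C[CH:9]=[CH:6]1` is a five-membered carbocycle. Its ester group sits on C8, one of the two inner carbons of the conjugated unit, and C6 is the other. The termini C3 and C9 each carry one hydrogen and are tied to each other through the ring's methylene group. The partner `[CH2:4]=[N:2]C` is an imine whose nitrogen N2 bears a methyl group and whose carbon C4 is an unsubstituted methylene end. In the labelled reaction `COC(=O)[C:8]1=[CH:3]C[CH:9]=[CH:6]1.C[N:2]=[CH2:4]>>COC(=O)[C:8]1=[CH:6][C@@H:9]2C[C@H:3]1[N:2](C)[CH2:4]2` two bonds form: C9-C4 is a new bond between carbons, and C3-N2 is a new bond from the ester-flanked terminus to nitrogen. C9-C6 drops to a single bond, C8-C3 drops to a single bond, C4-N2 drops to a single bond, and C6-C8 rises to a double bond. The product `COC(=O)C1=C[C@@H]2C[C@H]1N(C)C2` is a bridged bicycle that keeps the ester group on the remaining alkene. At the saddle point the reacting atoms close a ring of six, in the endo arrangement. How high does this saddle point lie, and above what? An energy needs a convention: unless something else is named, an energy here is an electronic energy at ωB97M-V/def2-TZVP on geometries from B3LYP-D3(BJ)/def2-SVP in the gas phase, and a barrier is counted from the separated molecules. On that footing the computed climb is a 19.4 kcal/mol barrier in electronic energy above the separated molecules at ωB97M-V/def2-TZVP//B3LYP-D3(BJ)/def2-SVP in the gas phase. From which other starting point can the count begin when two molecules meet? For the same saddle point the calculation finds a 24.3 kcal/mol barrier in electronic energy above the complex of the two partners at ωB97M-V/def2-TZVP//B3LYP-D3(BJ)/def2-SVP in the gas phase. How far apart do the two zeros lie at the level of the geometries themselves? There, counted from the complex of the two partners the barrier in electronic energy at B3LYP-D3(BJ)/def2-SVP in the gas phase is 6.6 kcal/mol higher than counted from the separated molecules. One caution: in a basis of this size each partner borrows the other's basis functions once the two are close, which lowers the complex and the transition state by a few kcal/mol against the separated molecules (basis-set superposition). What do other levels make of the same geometries? Side by side, on the geometries optimised at B3LYP-D3(BJ)/def2-SVP, the saddle point's and those of the minima on both sides, the barrier in electronic energy above the separated molecules in the gas phase comes to 12.3 kcal/mol at B3LYP-D3(BJ)/def2-SVP, 15.9 kcal/mol at M06-2X/6-31G(d), 9.8 kcal/mol at PBE0-D3(BJ)/def2-SVP, 18.5 kcal/mol at ωB97X-D/6-311+G(d,p) and 19.4 kcal/mol at ωB97M-V/def2-TZVP. Each can also be set against the geometry's own level. In the first case, going from B3LYP-D3(BJ)/def2-SVP to M06-2X/6-31G(d)//B3LYP-D3(BJ)/def2-SVP, in electronic energy in the gas phase, raises the barrier, counted from the separated molecules, by 3.7 kcal/mol. In the second, going from B3LYP-D3(BJ)/def2-SVP to PBE0-D3(BJ)/def2-SVP//B3LYP-D3(BJ)/def2-SVP, in electronic energy in the gas phase, lowers the barrier, counted from the separated molecules, by 2.5 kcal/mol. In the third, going from B3LYP-D3(BJ)/def2-SVP to ωB97X-D/6-311+G(d,p)//B3LYP-D3(BJ)/def2-SVP, in electronic energy in the gas phase, raises the barrier, counted from the separated molecules, by 6.2 kcal/mol.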